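`CC(=O)[C@@H:3]([C:8](C)=[O:5])[SiH3:2]`

Si2-O5 has to be made and Si2-C3 has to be broken: you can read both off the reaction as drawn, `CC(=O)[C@@H:3]([C:8](C)=[O:5])[SiH3:2]>>CC(=O)/[CH:3]=[C:8](\C)[O:5][SiH3:2]`. As drawn, from left to right, this step is a 1,3-shift of a silyl group from carbon to oxygen. What is the reactant? It is a diketone: two acetyl groups stand on the central carbon C3, which also bears one hydrogen and the silyl group, and Si2 carries three hydrogens. Now take the acetyl group whose carbonyl carbon is C8: it bears a methyl group, and its oxygen is O5. What is new in the product? C3-C8 rises to a double bond and C8-O5 drops to a single bond, which gives you a silyl enol ether: O5 links C8 to Si2, and C3 bears its hydrogen and the other acetyl group. Barriers from the reactant at its lowest located minimum, in electronic energy, in the gas phase, on geometries optimised at B3LYP-D3(BJ)/def2-SVP. The barrier of this step: 21.5 kcal/mol at M06-2X/def2-TZVP; 20.5 kcal/mol at ωB97M-V/def2-TZVP; the move, -1.0 kcal/mol. The 169 steps of its class computed alike show -0.7 kcal/mol in the median for that change, eight of ten between -1.0 kcal/mol and -0.4 kcal/mol: this step lies at the lower edge of that span. What carries over to a next step computed alike is the barrier at M06-2X/def2-TZVP plus the class's median, with an allowance of 0.3 kcal/mol, as an estimate of the barrier at ωB97M-V/def2-TZVP: eight of ten or more of the counted steps lay inside. Two distances for this step: 1.0 kcal/mol between its barriers at M06-2X/def2-TZVP and at ωB97M-V/def2-TZVP as they stand, 0.3 kcal/mol once the median is added (20.8 kcal/mol): the latter is within the allowance. The 169 steps counted do not include this step.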